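Look first at what sits on the reacting atoms. In `CN=C=Nc1ccc(F)cc1`, a central carbon carries two double bonds to nitrogen; one nitrogen bears a methyl group, the other a phenyl ring with fluorine on it. Its partner is `O=CO`, with a carbonyl oxygen and a hydroxyl group on the same carbon. Here is the step with its labels: `C[N:2]=[C:3]=[N:5]c1ccc(F)cc1.[O:4]=[CH:9][OH:10]>>C/[N:2]=[C:3](/[NH:5]c1ccc(F)cc1)[O:4][CH:9]=[O:10]`. What can you read off? C3 is the central carbon, N2 bears the methyl group and N5 bears the ring. O4 is the carbonyl oxygen of the acid, and H10 sits on O10. Which bonds change? Two bonds form, N5-H10 and C3-O4, and O10-H10 breaks. In the acid, C9-O10 rises to a double bond and O4-C9 drops to a single bond. N5-C3 drops to a single bond as well. As drawn, from left to right, this step is an addition of a carboxylic acid to a carbodiimide over a ring of six, giving the O-acylisourea.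

The saddle point and the minima on both sides were optimised at B3LYP-D3(BJ)/def2-SVP; every other level here is a single point on those geometries. Two questions are open for you. How high is the barrier at each level, and what reaction energy goes with it? What follows is electronic energy at B3LYP-D3(BJ)/def2-SVP in the gas phase, with each barrier counted from the complex of the two partners, wherever nothing else is named. Start at the geometry's own level, where the calculation gives a barrier of 15.4 kcal/mol at B3LYP-D3(BJ)/def2-SVP in the gas phase, in electronic energy, above the complex of the two partners. Beside it you have a -4.3 kcal/mol reaction energy at B3LYP-D3(BJ)/def2-SVP in the gas phase, in electronic energy, between the minima at the two ends of the path.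

Now take the same structures to ωB97X-D/def2-SVP. What do you get? You get a barrier of 16.8 kcal/mol at ωB97X-D/def2-SVP//B3LYP-D3(BJ)/def2-SVP in the gas phase, in electronic energy, above the complex of the two partners. For the two ends of the path, you have a -7.0 kcal/mol reaction energy at ωB97X-D/def2-SVP//B3LYP-D3(BJ)/def2-SVP in the gas phase, in electronic energy, between the minima at the two ends of the path. Set against B3LYP-D3(BJ)/def2-SVP, ωB97X-D/def2-SVP//B3LYP-D3(BJ)/def2-SVP raises the barrier, counted from the complex of the two partners, by 1.4 kcal/mol; both barriers are in electronic energy in the gas phase.

Then comes ωB97X-D/def2-TZVP, with its own basis set. What does it give you? Here the saddle point carries a barrier of 18.1 kcal/mol at ωB97X-D/def2-TZVP//B3LYP-D3(BJ)/def2-SVP in the gas phase, in electronic energy, above the complex of the two partners. Alongside stands a -3.8 kcal/mol reaction energy at ωB97X-D/def2-TZVP//B3LYP-D3(BJ)/def2-SVP in the gas phase, in electronic energy, between the minima at the two ends of the path. Set against B3LYP-D3(BJ)/def2-SVP, ωB97X-D/def2-TZVP//B3LYP-D3(BJ)/def2-SVP raises the barrier, counted from the complex of the two partners, by 2.7 kcal/mol; both barriers are in electronic energy in the gas phase.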